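`CO[C:6]1=[C:5](Cl)[CH2:1][N:2]=[N:4][CH2:7]1>>CO[C:6]([C:5](Cl)=[CH2:1])=[CH2:7].[N:2]#[N:4]`

`CO[C:6]1=[C:5](OC(C)=O)[CH2:1][N:2]=[N:4][CH2:7]1>>CO[C:6]([C:5](OC(C)=O)=[CH2:1])=[CH2:7].[N:2]#[N:4]`

The pair shown is made of two reactions of a single class: each time, from left to right as drawn, a retro-Diels-Alder loss of dinitrogen from a 3,6-dihydropyridazine to a diene.

Single change between the two: the chloro member has a chlorine on C5, and the acetoxy member has an acetoxy group on that same atom, bound through oxygen. Left-hand side, both members: one molecule, a six-membered ring with two neighbouring nitrogens in it. Right-hand side, both members: two molecules, dinitrogen and an open-chain diene. The bond changes are the same in both members, so one note covers them. C1-N2 breaks and C7-N4 breaks, which leaves no ring on the right. C5-C6 drops to a single bond. C1-C5 rises to a double bond, and so does C6-C7, giving a diene chain of C1, C5, C6 and C7 with methylene ends at C1 and C7. N4-N2, double on the left, is triple on the right. Now the group's place: it stays on C5 on both sides. C5 is itself an atom whose bonds change, through C1-C5 and C5-C6. On the left it stands next to C1, which carries the broken bond to N2, while C7-N4 lies further off. On the right, C5 is an inner carbon of the diene.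

Right-hand side less left-hand side, taken between the separate, relaxed molecules of the two sides: that is either member's reaction energy; only the level changes; the reaction energies stay electronic and in the gas phase; lower means more negative or less positive, and a lower member is named only where the two differ by more than 1.0 kcal/mol; structures are not part of the comparison: reactants and products are those optimised at B3LYP-D3(BJ)/def2-SVP for both levels.

At B3LYP-D3(BJ)/def2-SVP the reaction energy of the chloro member is -35.5 kcal/mol and that of the acetoxy member -35.1 kcal/mol; neither is named as the lower, since 0.4 kcal/mol is too close to call.

Taken at ωB97M-V/def2-TZVP, the reaction energy is -41.5 kcal/mol in the chloro member's case and -39.4 kcal/mol in the acetoxy member's, so that the chloro member lies 2.1 kcal/mol lower.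

Subtracting the chloro member's reaction energy from the acetoxy member's gives the energy of a formal exchange: the acetoxy member's reaction forwards, the chloro member's backwards.

The shifts from B3LYP-D3(BJ)/def2-SVP to ωB97M-V/def2-TZVP are -6.0 kcal/mol (the chloro member) and -4.3 kcal/mol (the acetoxy member); the difference reads +0.4 kcal/mol at B3LYP-D3(BJ)/def2-SVP and +2.1 kcal/mol at ωB97M-V/def2-TZVP and so changes by 1.7 kcal/mol.

In this class, where 315 pairs of 253 reactions are counted, signs aside, the median is 4.5 kcal/mol for a reaction energy's shift and 0.5 kcal/mol for a difference's change, and 1.2 kcal/mol bounds the change in eight pairs out of ten; of 240 pairs with a lower member at B3LYP-D3(BJ)/def2-SVP, that member is still the lower at ωB97M-V/def2-TZVP in 201, the other one in none, and the call is too close in 39; this pair is one of the pairs counted for the class.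

Looking ahead to the next pair of this class, estimate the difference at ωB97M-V/def2-TZVP by the one at B3LYP-D3(BJ)/def2-SVP; eight times out of ten the two lie within 1.2 kcal/mol; the ranking is kept in 201 of 240 ranked pairs; single reaction energies are shifted at least twice as much, 4.5 kcal/mol against 0.5 kcal/mol in the median; whether either level is right in itself, these counts do not say.

For this pair the rule is off by 1.7 kcal/mol, a miss outside the 1.2 kcal/mol that covers eight pairs in ten; at B3LYP-D3(BJ)/def2-SVP no lower member can be named, while at ωB97M-V/def2-TZVP the chloro member lies lower.

How often such an estimate holds was counted on some computed cases of the class; for further cases it may hold less often.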